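Problem. The reactant loses dinitrogen in a single step: `C=[CH:1]/[N:7]=[N:5]\[C:8](N)=O>>C=[CH:1][C:8](N)=O.[N:5]#[N:7]`. How high is the barrier, and where between reactant and products does the transition state stand? The saddle point and the energies are the RGD1 data set's: electronic energies at B3LYP-D3/TZVP in the gas phase, each side as the set optimised it, each molecule on its own. The set assigned the saddle point to this reaction with a trained classifier and reports no path followed from it at a DFT level. Bond orders (Wiberg, IAO basis) and IAO charges are ours, at B3LYP-D3(BJ)/def2-SVP on the set's geometries.

Solution. Read the drawn structures side by side. In the reactant, the vinyl carbon C1 is bonded to N7, N7 is double-bonded to N5, and N5 is bonded to the amide carbonyl carbon C8. In the products, C1 and C8 are bonded directly, giving the acrylamide `C=[CH:1][C:8](N)=O`, and the two nitrogens stand alone as `[N:5]#[N:7]`. So C8-C1 forms, while C8-N5 breaks and C1-N7 breaks. The reacting atoms C1, N7, N5 and C8 form a ring of four atoms at the transition state.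

How do the three bonds look at the saddle point? The optimised structure has C8-C1 at 2.29 Å and C8-N5 at 1.89 Å and C1-N7 at 2.08 Å at the transition state. How far has each bond changed there? On the two carbon-nitrogen bonds: C8-N5 has made 62% of its change in bond order, and C1-N7 has made 62% of its change in bond order. For the new carbon-carbon bond, C8-C1 has made 27% of its change in bond order. What of the nitrogen-nitrogen bond? The calculation finds a bond order of 2.43 for N5-N7.

Where does that place the saddle point? Over the set, the three forming and breaking bonds have made 50% of their change in bond order on average, and the transition state is central.

What does the step cost? The climb comes out as a 68.6 kcal/mol barrier above the reactant. What do the products give back? The computed balance is a -56.6 kcal/mol reaction energy. The way back, putting dinitrogen into the acrylamide, has a 125.2 kcal/mol reverse barrier above the separate products.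

In short: a barrier of 68.6 kcal/mol above the reactant at B3LYP-D3/TZVP; a central transition state.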